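In `C[O:4][C@@:3](C)(O)[C@H:2](C)[OH:9]>>C[O:4][C@H:2](C)[C:3](C)(O)[OH:9]`, C3-O9 and C2-O4 have to form and C3-O4 and C2-O9 have to break: what does this exchange do at the reacting atoms? Two carbon-oxygen bonds form and two carbon-oxygen bonds break: this pattern the step shares with the other members of its class, steps that start from one molecule, all from two public data sets, all recomputed at one level. In the steps of one class the same bonds change and the same ones share an atom; the members have at most 9 non-hydrogen atoms.

The reactant is a chain of four carbons, and its two inner carbons, C2 and C3, are the reacting pair. C3 is a hemiketal carbon: it bears a methyl group, an unlabelled hydroxyl group, the methoxy oxygen O4 and C2, and it is a stereocentre as drawn. C2 is a secondary alcohol carbon and a stereocentre too: it bears a hydrogen, a methyl group, the hydroxyl oxygen O9 and C3. O4 carries a methyl group and O9 a hydrogen. The answer is that O4 and O9 swap carbons. The product is a geminal diol: the new C3-O9 bond gives C3 two hydroxyl groups beside its methyl group and C2, and C3 is no stereocentre in the product. The new C2-O4 bond makes C2 an ether carbon, bearing the methoxy group where the hydroxyl group stood. At the saddle point the reacting atoms C2, C3, O4 and O9 form a ring of four atoms.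

The two barriers told here count from the minimum at the reactant end of the path; in this class one molecule passes through the saddle point; all at B3LYP-D3(BJ)/def2-SVP in the gas phase, the geometries and harmonic frequencies too. No vibration is ever at rest; what all of them keep at absolute zero is the zero-point energy, and its change enters the barrier. This step has an electronic barrier of 78.3 kcal/mol; with zero-point energy it stands at 74.3 kcal/mol: a correction of -4.0 kcal/mol. 127 steps of the class are counted: their median correction is -3.4 kcal/mol, and four of five run from -4.2 kcal/mol to -2.8 kcal/mol; this step's correction lies inside that range. To estimate a further step of this class, take 3.4 kcal/mol off its electronic barrier and expect to be within 0.8 kcal/mol, as for at least four in five counted steps. On this step the rule predicts 74.9 kcal/mol, the calculation finds 74.3 kcal/mol, 0.6 kcal/mol away, inside the margin.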